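The drawing comes first: `Fc1c(F)c(F)c([C:9]2=[CH:2][C@@H:4]3O[C@H:7]2[CH:3]=[CH:6]3)c(F)c1F>>Fc1c(F)c(F)c([C:9]#[CH:2])c(F)c1F.o1[cH:4][cH:6][cH:3][cH:7]1`.

The forecaster reasoned that this bridged ring would come apart into two molecules. I read the structure myself before going on. C4 and C7 are the bridgeheads, and the oxygen links them. C2 and C9 share a double bond. C9 carries the pentafluorophenyl group, and C2 carries a hydrogen. C3 and C6 share the other double bond. C4-C2 and C7-C9 are the two bonds that break. The alkyne leaves with C9 and C2. C4, C6, C3 and C7 stay with the oxygen and end as furan.

As drawn, from left to right, this step is a retro-Diels-Alder loss of an alkyne from a 7-oxanorbornadiene to a furan.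

Now the forecaster's line of thought. It reasoned that the forming direction would close the bond to the unsubstituted carbon at the start. It concluded that C7-C9 should be the longer bond at the transition state, with C4-C2 shorter. Both bonds were expected to stretch into the usual range for this kind of step. The forecaster argued that the gain of the furan ring and a conjugated aryl alkyne should help the step. It reasoned that the gain from furan should be weak and that the addition in the other direction should be favourable. It concluded that the barrier should be an ordinary one for this kind of step. It judged that the breaking bonds should have lost part of their bond order at the transition state. It concluded that the transition state should sit in the centre of the path.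

I go to the saddle point now, and I take one bond at a time. The structure there has a single imaginary frequency of 485i cm-1. I begin on the hydrogen side. The optimised reactant has C4-C2 measuring 1.55 Å at the reactant end of the path. The optimised saddle point has C4-C2 measuring 1.95 Å at the transition state. The forecast of 2.15 Å for C4-C2 is 0.20 Å longer than the calculated value.

The aryl side comes next. The reactant geometry gives C7-C9 measuring 1.56 Å at the reactant end of the path. The saddle point geometry gives C7-C9 measuring 2.39 Å at the transition state. The forecast of 2.30 Å for C7-C9 is 0.09 Å shorter than the calculated value and counts as a hit.

Lengths are settled, and I move on to electrons. By bond order is meant the Wiberg bond order in the IAO basis, by charge the IAO charge, at B3LYP-D3(BJ)/def2-SVP. The bond order of C7-C9 at the transition state, 0.28, is smaller than that of C4-C2, 0.51. I put progress beside that. C4-C2 has made 48% of its change in bond order at the transition state. C7-C9 has made 71% of its change in bond order. On average the two breaking bonds stand at 59% of their change in bond order. The two breaks run with a synchronicity of 0.81 at the transition state.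

Now the place of the saddle point on the path. The blind forecast that the transition state would be central holds: this is a central transition state. I want the sequence too. Along the path C7-C9 changes before C4-C2. At the transition state, C7-C9 is further along than C4-C2. The path has a single stage. The motion across the saddle point is my next question. Of the stretching of the two breaking bonds in the imaginary mode, C4-C2 makes up 67%.

I turn to the bonds that stay. Around the furan carbons the saddle point has C4-C6 with a bond order of 1.25 at the transition state, C3-C7 with a bond order of 1.35 and C6-C3 with a bond order of 1.54. The alkyne end has C9-C2 with a bond order of 2.34.

Then I check the charge on the alkyne carbons, one atom at a time. The reactant end holds a charge of -0.14 e on C2 at the reactant end of the path, and the saddle point holds a charge of -0.18 e on C2 at the transition state. The reactant end holds a charge of -0.02 e on C9 at the reactant end of the path, and the saddle point holds a charge of -0.07 e on C9 at the transition state.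

Only the energies remain. I fix the convention here: energies are given in electronic energy at ωB97M-V/def2-TZVP//B3LYP-D3(BJ)/def2-SVP in the gas phase, unless something else is named, and a barrier is counted from the minimum at the reactant end of the path. The balance between the two ends is a reaction energy of 10.5 kcal/mol in electronic energy between the minima at the two ends of the path at ωB97M-V/def2-TZVP//B3LYP-D3(BJ)/def2-SVP in the gas phase. Now the height of the pass. On the geometries optimised at B3LYP-D3(BJ)/def2-SVP, the saddle point's and those of the minima on both sides, the barrier in electronic energy above the minimum at the reactant end of the path in the gas phase comes to 35.4 kcal/mol at B3LYP-D3(BJ)/def2-SVP, 36.6 kcal/mol at B3LYP/6-31G(d), 37.0 kcal/mol at B3LYP-D3(BJ)/6-31G(d), 41.1 kcal/mol at M06-2X/6-31G(d) and 41.7 kcal/mol at ωB97M-V/def2-TZVP. The blind forecast of 30.0 kcal/mol for the barrier in electronic energy above the minimum at the reactant end of the path at ωB97M-V/def2-TZVP//B3LYP-D3(BJ)/def2-SVP in the gas phase lies 11.7 kcal/mol under the calculated value.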